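`C1[C@H:2]2[N:3]([C:1]([CH2:5][C:7]#N)=[O:6])[CH2:4][C@@H](N1c1ccnc(Nc3ccc(C(NCC)=O)cc3)n1)C2`

The part that moves is the amide on N3: carbonyl carbon C1, with O6 and the cyanomethyl arm through C5, turns on its bond to N3, a nitrogen in a bridged diamine ring. Here is the whole molecule, its far ring nitrogen carrying a pyrimidine whose amino link leads to a benzene ring with an ethyl amide: `C1[C@H:2]2[N:3]([C:1]([CH2:5][C:7]#N)=[O:6])[CH2:4][C@@H](N1c1ccnc(Nc3ccc(C(NCC)=O)cc3)n1)C2`. What happens here is a turn about the carbon-nitrogen bond in a tertiary amide. Inside the cage, N3 sits between bridgehead C2 and methylene C4. Behind both geometries and energies stands the neural network potential OrbMol v2.

A blind forecast came first, and the forecaster saw the drawing, the kind of step and a note on the starting form, and no number. The forecaster began from an ordinary tertiary amide, where rotation destroys the overlap between the nitrogen lone pair and the carbonyl. It reasoned that the bicyclic frame pinched the angle at N3, leaving that nitrogen somewhat pyramidal and the resonance weaker, which trimmed the barrier. Against that, it held that the cyano group pulled electrons from the carbonyl, strengthening the resonance a little and adding some of the barrier back. It judged sterics a minor matter, with C4 beside O6 at the start, C5 facing bridgehead C2 and a similar end state, and it concluded that the forms should differ only slightly. At the saddle it pictured N3 fully pyramidal and the axis essentially a single bond, stretched well past its starting length.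

Gas-phase electronic energy is meant, measured from the starting form, except where stated. The turn meets a 17.9 kcal/mol barrier in electronic energy and a barrier of 17.5 kcal/mol in free energy (298 K, one atmosphere, low modes treated after Grimme). The path was traced from a single starting conformer. End minus start is -0.1 kcal/mol in electronic energy, too little to call one the lower. In free energy at 298 K the end lies at 0.5 kcal/mol against the start. Now the atoms around the amide. The side of O6 is held by C4 before the turn and by C2 after the turn. At the transition state both groups on N3 lean toward O6, one on each face of the carbonyl plane. Before the turn the torsion O6-C1-N3-C4 is about 5°, at the transition state 65°, after the turn about -165°. Before the turn the torsion angle O6-C1-N3-C2 is about 180°, at the transition state -55°, after the turn about -15°. Before the turn C1-N3 is 1.35 Å, at the transition state 1.43 Å, after the turn 1.35 Å. At the saddle point the sum of the three bond angles at N3 comes to about 330°; it is 360° before the turn and 354° after the turn. Only one of the two paths over the top was followed. Look next at the cyanomethyl arm on C1. The torsion N3-C1-C5-C7 is about 55° before the turn, -54° in the transition structure and about -80° after the turn. A turn about C1-C5 comes with the motion. C1-C5 goes from 1.54 Å through 1.52 Å in the transition state to 1.53 Å. Before the turn C1-O6 is 1.22 Å, at the saddle point 1.20 Å, after the turn 1.22 Å. Now the verdicts on the forecast. For the barrier in electronic energy the forecast came to 15.5 kcal/mol, 2.4 kcal/mol too low. For the axis at the transition state the forecast stood at 1.45 Å, 0.02 Å too long. OrbMol v2 stands in for ωB97M-V with def2-TZVPD.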